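Which groups sit on or next to the reacting atoms of `O=[C:6]1[CH:2]=[C:3](Cl)[C@@H:8]1Oc1ccccc1>>O=[C:6]=[CH:2]/[C:3](Cl)=[CH:8]/Oc1ccccc1`? The left side holds a four-membered carbon ring. C6 bears the carbonyl oxygen. C8, a neighbour of C6 in the ring, bears a phenoxy group and one hydrogen, and it is the one stereocentre drawn. C3 bears a chlorine, and C2 bears one hydrogen.

The step drawn here, read from left to right, is an electrocyclic ring opening of a cyclobutenone to a vinylketene.

How are the four reacting carbons linked in the reactant? The ring runs from C6 to C2, on to C3, on to C8 and back to C6. C2 and C3 share the double bond of the ring, and the other three ring bonds are drawn single. The carbon with the phenoxy group thus stands between the carbonyl carbon and the carbon with the chlorine.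

Which bond is cut? C6-C8 breaks. This is the ring bond between the carbonyl carbon and the carbon with the phenoxy group. The drawn change holds one broken connection and no new connection between atoms that were apart.

Which bonds change their order? C6-C2 rises to a double bond. C3-C8 rises to a double bond. C2-C3 drops to a single bond. The phenyl ring of the phenoxy group stands outside all four changes.

What is new in `O=[C:6]=[CH:2]/[C:3](Cl)=[CH:8]/Oc1ccccc1`? The molecule is now an open chain. C6 bears double bonds to its oxygen and to C2, which gives the ketene end of the chain. C3 keeps its chlorine and C8 keeps its hydrogen and phenoxy group, now on the two ends of a new alkene, and the stereocentre at C8 is gone.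

Counted from the reactant at its lowest located minimum; in this class one molecule passes through the saddle point; all at B3LYP-D3(BJ)/def2-SVP, geometries and harmonic frequencies too, as an ideal gas at 298.15 K and 1 atm. From electronic to Gibbs free energy a barrier adds three changes: zero-point energy, thermal enthalpy, and entropy times minus the temperature. This reaction's barrier: 19.9 kcal/mol in electronic energy, 18.1 kcal/mol in free energy; the correction is -1.8 kcal/mol. The entropy term alone comes to -0.1 kcal/mol: a single molecule keeps its translation and nearly all its rotation on the way to the saddle point. In the 606 reactions counted for this class the median correction is -1.8 kcal/mol, four in five from -2.4 kcal/mol to -1.3 kcal/mol; here it lies inside that range. Among these reactions a correction of -1.8 kcal/mol brought the electronic barrier to the one in free energy, within a margin of 0.6 kcal/mol, in at least four cases in five. 19.9 kcal/mol less 1.8 kcal/mol leaves 18.1 kcal/mol; computed: 18.1 kcal/mol; the gap, 0.0 kcal/mol, lies inside the margin.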